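At the reactant end of the path there are two molecules, `C[C:3]#[N+:9][CH2-:5]` and `CCOC(=O)[CH:1]=[C:8](C)C`, and the step as drawn is `C[C:3]#[N+:9][CH2-:5].CCOC(=O)[CH:1]=[C:8](C)C>>CCOC(=O)[C@@H:1]1[CH2:5][N:9]=[C:3](C)[C:8]1(C)C`. The reacting part of one molecule is a chain of three atoms: C3 carries a methyl group and a triple bond to N9, N9 carries the positive charge and a single bond to C5, and C5 is a methylene end with the negative charge. The other molecule carries a carbon-carbon double bond next to its ester group: C1 carries the ester group and one hydrogen, and C8, the other end of the double bond, carries two methyl groups. As drawn, from left to right, this step is a 1,3-dipolar cycloaddition of a nitrile ylide to an alkene.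

Reading across the arrow, two bonds form, C3-C8 and C5-C1, C3-N9 drops to a double bond, and C8-C1 drops to a single bond. The product as drawn holds a five-membered ring with one carbon-nitrogen double bond in it. C8 ends with four carbon neighbours: C1, C3 and its two methyl groups. C5 ends between N9 and C1, and the ester group stays on C1.

Energies and bond orders come in from here on. Barriers are counted from the complex of the two partners; unless something else is named they are given in electronic energy, in the gas phase, at B3LYP-D3(BJ)/def2-SVP. The bond orders are of Wiberg's kind, in the IAO basis. Take the two pairs of carbons that are bonded in the product, C3 with C8 and C5 with C1. 25% into the stretch of the path in which the bonds change, the electronic energy at B3LYP-D3(BJ)/def2-SVP in the gas phase stands at 5.6 kcal/mol above the complex of the two partners; C3-C8 is 2.47 Å long (bond order 0.15), C5-C1 is 2.85 Å long (0.08).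

Where does the transition state lie? The transition state comes at 38% of the stretch of the path in which the bonds change. How high does the path stand there? The calculation gives a barrier of 6.4 kcal/mol in electronic energy above the complex of the two partners at B3LYP-D3(BJ)/def2-SVP in the gas phase. Beside it stands a barrier of 7.8 kcal/mol in electronic energy above the complex of the two partners at ωB97M-V/def2-TZVP//B3LYP-D3(BJ)/def2-SVP in the gas phase. How far have the bond changes come at that point? Judged by how far the bond changes have come at the transition state, 22% on average (under 40% early, over 60% late), the transition state is early; the per cent of the stretch says where it lies on the way, which is another measure. Along the path the bonds change in one stage. The transition state has the s-cis shape: the oxygen of the carbonyl group on C1 stands on the same side of its bond to C1 as the double bond C8-C1.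

Now look again at C3-C8 and C5-C1. 98% into the stretch of the path in which the bonds change, the electronic energy at B3LYP-D3(BJ)/def2-SVP in the gas phase stands at 46.4 kcal/mol below the complex of the two partners; C3-C8 is 1.60 Å long (bond order 0.93), C5-C1 is 1.74 Å long (0.87). At 98% of that stretch the path is not yet at its end: the energy there lies 13.2 kcal/mol above the minimum at the product end of the path. The step comes out with a reaction energy of -59.6 kcal/mol in electronic energy between the minima at the two ends of the path at B3LYP-D3(BJ)/def2-SVP in the gas phase. With the geometries unchanged, a better level, ωB97M-V/def2-TZVP, gives this step a reaction energy of -69.6 kcal/mol.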